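`CC[C:3](=O)[O:5]/[C:6](C)=[N:4]/CC#N`

Start with what sits on the reacting atoms. C3 carries an ethyl group and a carbonyl oxygen, and it is joined to O5. O5 is joined to C6, which carries a methyl group and is double-bonded to N4. N4 carries a cyanomethyl group, a methylene with a cyano group on its end. The step as drawn is `CC[C:3](=O)[O:5]/[C:6](C)=[N:4]/CC#N>>CC[C:3](=O)[N:4](CC#N)[C:6](C)=[O:5]`. As drawn, from left to right, this step is a Mumm rearrangement. On the product side, N4 holds C3, C6 and the cyanomethyl group, and O5 is a carbonyl oxygen on C6. N4-C3 forms and O5-C3 breaks. C6-N4 drops to a single bond and C6-O5 rises to a double bond.

From the structures alone, one would expect the lone pair on N4 to add to C3. The carbonyl oxygen should make C3 the electrophile. The cyanomethyl group should make N4 a somewhat poorer nucleophile and should raise the barrier. The forecaster thought of the step as a shift of C3 from O5 to N4. The forecaster assumed a ring of C3, O5, C6 and N4 with no catalyst, and it reasoned that this ring would add to the barrier. The forecaster reasoned that N4-C3 would change before O5-C3. The forecaster pictured one transition state at the addition of N4, with the cleavage of O5-C3 as a second stage on the way down. It expected a path in two stages. The forecaster judged that this transition state would be central.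

Now to the calculation. Unless something else is named, an energy here is an electronic energy at B3LYP-D3(BJ)/def2-SVP in the gas phase and a barrier is counted from the minimum at the reactant end of the path. Bond orders are Wiberg bond orders in the IAO basis.

Watch N4 and O5 as they stand around C3: the point at 2% of the stretch of the path in which the bonds change has an electronic energy at B3LYP-D3(BJ)/def2-SVP in the gas phase of 3.6 kcal/mol above the minimum at the reactant end of the path, with 2.36 Å for N4-C3 (bond order 0.05), 1.45 Å for O5-C3 (0.83).

Where does the transition state lie? The transition state comes at 28% of the stretch of the path in which the bonds change. The blind forecast that the transition state would be central holds: the two forming and breaking bonds have made 45% of their change in bond order at the transition state, on average: by that measure (under 40% early, over 60% late) it is central; where it lies on the way, in per cent of the stretch, is another measure.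

How high is the climb? The calculation gives a barrier of 18.5 kcal/mol in electronic energy above the minimum at the reactant end of the path at ωB97M-V/def2-TZVP//B3LYP-D3(BJ)/def2-SVP in the gas phase. Beside it stands a barrier of 16.2 kcal/mol in electronic energy above the minimum at the reactant end of the path at B3LYP-D3(BJ)/def2-SVP in the gas phase. The blind forecast of 27.0 kcal/mol for the barrier in electronic energy above the minimum at the reactant end of the path at B3LYP-D3(BJ)/def2-SVP in the gas phase came out 10.8 kcal/mol too high.

Do N4-C3 and O5-C3 change together or one after the other? The blind forecast that N4-C3 would change before O5-C3 along the path stays open: the calculation does not settle it. As for the shape of the path, the forecast that the path would run in two stages does not hold: the path has a single stage.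

Now look again at N4-C3 and O5-C3: the point at 99% of the stretch of the path in which the bonds change has an electronic energy at B3LYP-D3(BJ)/def2-SVP in the gas phase of 11.3 kcal/mol below the minimum at the reactant end of the path, with 1.45 Å for N4-C3 (bond order 0.95), 2.72 Å for O5-C3 (0.01). At 99% of that stretch the path is not yet at its end: the energy there lies 8.5 kcal/mol above the minimum at the product end of the path. The step has a reaction energy of -19.8 kcal/mol in electronic energy between the minima at the two ends of the path at B3LYP-D3(BJ)/def2-SVP in the gas phase.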